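Look first at what the forecaster had in front of it: the structures, the bonds that change, the level and the medium. What could it not see? Any number from the calculation: no energy, no length, no bond order. You start from the same place, so here is the step: `c1coc(C[CH:6]=[O+:7][BH3-:5])c1>>c1coc(C[CH2:6][O:7][BH2:5])c1`.

The step drawn here, read from left to right, is a hydride shift from boron to carbon in the Lewis adduct of a borane and a carbonyl compound.

What can you read off the drawing? On the left, boron B5 carries three hydrogens, one of them H5, and it is bound to O7. O7 is joined by a double bond to C6, with a formal plus charge on O7 and a formal minus charge on B5. C6 bears one hydrogen and a methylene group, and that methylene group leads on to a furan ring. On the right, the former H5 stands on C6, and boron keeps two hydrogens. The new bond H5-C6 forms, B5-H5 breaks, and C6-O7 drops to a single bond, all in the same step. B5-O7 is drawn single on both sides.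

What would you make of that with no computer at hand? The forecaster reasoned that the boron on O7 would make C6 strongly electrophilic and would hold H5 close to it. The forecaster judged the height of the barrier by picturing a concerted shift inside a complex that is already formed. It expected B5-H5 to be stretched only moderately and H5-C6 to be still fairly long. The forecaster thought H5 would stand roughly midway between B5 and C6, and closer to B5 in bond order. It reasoned that a strongly exothermic step should pull the transition state toward the reactant side, while the geometric demands of the small ring should hold it back. It concluded from both that the transition state would be central.

Now open the calculation. One convention comes before any energy: barriers are counted from the reactant at its lowest located minimum; unless something else is named they are given in electronic energy, in the gas phase, at ωB97M-V/def2-TZVP//B3LYP-D3(BJ)/def2-SVP. What does the complete step come to? You arrive at a reaction energy in electronic energy between the separate, relaxed molecules of the two sides at ωB97M-V/def2-TZVP//B3LYP-D3(BJ)/def2-SVP in the gas phase that comes to -41.5 kcal/mol.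

And how high is the climb on the way there? The calculation gives a barrier of 13.2 kcal/mol in electronic energy above the reactant at its lowest located minimum at ωB97M-V/def2-TZVP//B3LYP-D3(BJ)/def2-SVP in the gas phase. The blind forecast of 11.0 kcal/mol for the barrier in electronic energy above the reactant at its lowest located minimum at ωB97M-V/def2-TZVP//B3LYP-D3(BJ)/def2-SVP in the gas phase was 2.2 kcal/mol too low.

Next, look at the saddle point itself. It has a single imaginary frequency of 263i cm-1. What shape does the path take? The path runs in one stage.

Take the bond that forms. The optimised structure has H5-C6 measuring 2.12 Å at the transition state, to be set against H5-C6 measuring 1.10 Å at the product end of the path. The blind forecast of 1.42 Å for H5-C6 at the transition state was 0.70 Å too short.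

Now move to the boron end of the hydrogen's journey. There you find B5-H5 measuring 1.22 Å at the reactant end of the path and B5-H5 measuring 1.24 Å at the transition state. The forecast of 1.36 Å for B5-H5 was 0.12 Å too long.

Lengths are one measure, and electrons are another. For those you need a definition: charges are IAO charges and bond orders are Wiberg bond orders in the IAO basis, at B3LYP-D3(BJ)/def2-SVP. What happens on the two atoms at the carbon end? You read C6 with a charge of 0.29 e at the reactant end of the path and C6 with a charge of 0.33 e at the transition state, and for the travelling hydrogen H5 with a charge of -0.02 e at the reactant end of the path and H5 with a charge of -0.02 e at the transition state. Boron itself goes from B5 with a charge of -0.25 e at the reactant end of the path to B5 with a charge of -0.20 e at the transition state.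

How far have the bonds come, then? Stay at the saddle point, where you see an H5-C6 bond order of 0.05 and a B5-H5 bond order of 0.89. Around the oxygen the calculation has a C6-O7 bond order of 1.56 and a B5-O7 bond order of 0.53. Put those on a scale from reactant to product. H5-C6 has covered 3% of the way to its product bond order, and B5-H5 has covered 8% of the way to its product bond order. The two forming and breaking bonds have made 5% of their change in bond order on average.

Which motion carries the system across the saddle point? Of the stretching of the two forming and breaking bonds in the imaginary mode, H5-C6 makes up 99%.

So where on the path does this saddle point lie? The blind forecast that the transition state would be central does not hold: this is an early transition state.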